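Let us put the step on the board, `COC(OC)[CH2:7][CH2:4][N+:6](C)(C)[CH2-:5]>>C[N:6](C)[CH3:5].COC(OC)[CH:7]=[CH2:4]`, and name the bonds: H7-C5 forms, H7-C7 breaks and C4-N6 breaks. C7-C4 rises to a double bond. The step drawn here, read from left to right, is an alpha',beta elimination of a free ammonium ylide over five centres, the ylide carbon taking the beta hydrogen, giving an alkene and a tertiary amine. The products are the amine `CN(C)C` and the alkene `C=CC(OC)OC`.

Now the neighbours of the reacting atoms. C5 is a methylene end with the formal negative charge. It is bonded to N6, which has the formal positive charge and two methyl groups. C4 links N6 to C7, and C7 carries H7 and the carbon with the two methoxy groups. H7 has to travel from C7 to C5, and the chain between those two atoms runs through C4 and N6.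

So we have questions for the board. Does the hydrogen travel while C4-N6 is still intact, or does the nitrogen leave C4 while H7 is still on C7? Does the path stop at a minimum between these events? And how high is the climb from the ylide?

One note on our measures: the charges are IAO charges and the bond orders are of Wiberg's kind, in the IAO basis, at B3LYP-D3(BJ)/def2-SVP.

At the saddle point the optimised structure has lengths of 2.17 Å for H7-C5 and 1.12 Å for H7-C7 and 1.85 Å for C4-N6 at the transition state. The chain from H7 to N6 has an angle H7-C7-C4-N6 of 13° at the transition state. Our starting structure has a C4-N6 distance of 1.54 Å at the reactant end of the path and an H7-C7 distance of 1.10 Å, and the amine at the end of the step has an H7-C5 distance of 1.10 Å at the product end of the path.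

How far has each bond come? C4-N6 stands at 34% of its change in bond order at the transition state, while H7-C7 stands at 7% of its change in bond order, and H7-C5 stands at 7% of its change in bond order. For C7-C4 the saddle point has a bond order of 1.08 for C7-C4. Along the path H7-C7 lags behind C4-N6, and along the path H7-C7 and H7-C5 change together.

What do the two carbons at the ends of the stretching and the reaching carry? C5 carries a charge of -0.68 e on C5 at the reactant end of the path and a charge of -0.55 e on C5 at the transition state. C4 carries a charge of -0.15 e on C4 at the reactant end of the path and a charge of -0.26 e on C4 at the transition state.

Where between reactant and product does this saddle point lie? On average the three forming and breaking bonds stand at 16% of their change in bond order. This is an early transition state. And our question about a minimum on the way? The path runs in two stages through a single transition state, with no minimum between them.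

Now the height of the climb, and a word on the convention: barriers are counted from the minimum at the reactant end of the path; unless something else is named they are given in free energy (low modes after Grimme, 1 M), in the gas phase, at ωB97M-V/def2-TZVP//B3LYP-D3(BJ)/def2-SVP. For our ylide the calculation gives a 9.2 kcal/mol barrier in free energy (low modes after Grimme, 1 M) above the minimum at the reactant end of the path at ωB97M-V/def2-TZVP//B3LYP-D3(BJ)/def2-SVP in the gas phase.

And where does the step end? The amine and the alkene close it with a reaction energy of -45.2 kcal/mol in free energy (low modes after Grimme, 1 M) between the minima at the two ends of the path at ωB97M-V/def2-TZVP//B3LYP-D3(BJ)/def2-SVP in the gas phase.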